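`FC(F)(F)c1cccc(/[CH:5]=[CH:9]/[CH2:7][Si:4](F)(F)F)c1`

Si4-C5 has to be made and Si4-C7 has to be broken. As drawn: `FC(F)(F)c1cccc(/[CH:5]=[CH:9]/[CH2:7][Si:4](F)(F)F)c1>>FC(F)(F)c1cccc([C@@H:5]([CH:9]=[CH2:7])[Si:4](F)(F)F)c1`. Reading the left side: Si4 carries three fluorines and is bonded to the methylene carbon C7, C7 is bonded to C9, and C9 is double-bonded to C5. C5 carries one hydrogen and the benzene ring, and that ring has a trifluoromethyl group meta to C5. The double bond on this side is drawn trans. Reading the right side: Si4, still with its three fluorines, is bonded to C5, C5 keeps its hydrogen and the ring, and C9 is double-bonded to C7, now a terminal methylene. So the silicon group moves from one end of the three-carbon chain C7, C9, C5 to the other. C9 is the middle carbon: it is bonded to both C5 and C7 on both sides, and Si4 is bonded to it on neither side. In the drawing C9-C5 drops to a single bond and C7-C9 rises to a double bond. Every atom of the chain stays attached to its neighbours; only the place of Si4 and the place of the double bond differ between the two sides. No hydrogen changes place, and the ring and its trifluoromethyl group stay as they are. C5 becomes a stereocentre, drawn as one configuration.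

As drawn, from left to right, this step is a 1,3-silyl shift of an allylsilane.

Conventions for these notes come next. Energies are given in electronic energy at B3LYP-D3(BJ)/def2-SVP in the gas phase, unless something else is named, and a barrier is counted from the minimum at the reactant end of the path. By bond order is meant the Wiberg bond order in the IAO basis, by charge the IAO charge.

Si4 is the atom to watch, through its bonds to C5 and C7. 25% into the stretch of the path in which the bonds change, the electronic energy at B3LYP-D3(BJ)/def2-SVP in the gas phase stands at 36.1 kcal/mol above the minimum at the reactant end of the path; Si4-C5 is 2.47 Å long (bond order 0.13), Si4-C7 is 1.94 Å long (0.64).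

Where does the transition state lie? The transition state comes at 52% of the stretch of the path in which the bonds change. How far have the two bonds got in bond order at that point? The two forming and breaking bonds have made 52% of their change in bond order at the transition state, on average: by that measure (under 40% early, over 60% late) it is central; where it lies on the way, in per cent of the stretch, is another measure. How high does the path go? The calculation gives a 47.0 kcal/mol barrier in electronic energy above the minimum at the reactant end of the path at B3LYP-D3(BJ)/def2-SVP in the gas phase. Beside it stands a 47.0 kcal/mol barrier in electronic energy above the minimum at the reactant end of the path at ωB97M-V/def2-TZVP//B3LYP-D3(BJ)/def2-SVP in the gas phase.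

Then Si4, C5 and C7 once more, beyond the saddle point. 98% into the stretch of the path in which the bonds change, the electronic energy at B3LYP-D3(BJ)/def2-SVP in the gas phase stands at 25.3 kcal/mol above the minimum at the reactant end of the path; Si4-C5 is 1.89 Å long (bond order 0.75), Si4-C7 is 2.75 Å long (0.06). The point at 98% of that stretch is not the path's end: its energy stands 19.3 kcal/mol above the minimum at the product end of the path. The step as a whole comes with a 6.0 kcal/mol reaction energy in electronic energy between the minima at the two ends of the path at B3LYP-D3(BJ)/def2-SVP in the gas phase.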